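In the reactant `C=C[C:9](=O)[O:6][CH:2](C)[O:3]O` the carbon C2 bears a methyl group, a hydrogen and two oxygen atoms. One of them, O6, is the ester oxygen that links C2 to the carbonyl carbon C9. The other, O3, carries a hydroxyl group and so belongs to a hydroperoxy group. C9 in turn holds a carbonyl oxygen and a vinyl group. The products are `C[CH:2]=[O:6]` and `C=C[C:9](=O)[O:3]O`. Reading the labels across the arrow, the acyl carbon C9 changes its oxygen partner. The bond C9-O3 forms, while C9-O6 breaks. On the other side C2-O3 breaks, and C2-O6 rises to a double bond, which leaves O6 as the carbonyl oxygen of the aldehyde. The vinyl group, the methyl group and the oxygen-oxygen bond of the hydroperoxy group appear unchanged on both sides. The four labelled atoms C9, O6, C2 and O3 are joined in a chain in the reactant, and the new bond links the two ends of that chain. At the saddle point the reacting atoms form a ring of four atoms.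

Two questions are open. How high is the barrier of such an exchange through a ring of this size? How much does that number move when the energy is evaluated again at other levels? The saddle point and the minima on both sides of it were optimised once, and every further level is a single point on those structures. For the energies, the level is B3LYP-D3(BJ)/def2-SVP in the gas phase and the energies are given in electronic energy, unless something else is named; a barrier is counted from the minimum at the reactant end of the path. According to the calculation, keeping the structures of the saddle point and of the minima on both sides as B3LYP-D3(BJ)/def2-SVP gave them, the barrier in electronic energy above the minimum at the reactant end of the path in the gas phase is 53.6 kcal/mol at B3LYP-D3(BJ)/def2-SVP, 54.4 kcal/mol at B3LYP/def2-SVP and 53.9 kcal/mol at ωB97M-V/def2-TZVP.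

The energy balance of the step is taken in the same order of levels. The geometry's own level yields a reaction energy in electronic energy between the minima at the two ends of the path at B3LYP-D3(BJ)/def2-SVP in the gas phase that comes to 11.5 kcal/mol. Next comes a reaction energy in electronic energy between the minima at the two ends of the path at B3LYP/def2-SVP//B3LYP-D3(BJ)/def2-SVP in the gas phase that comes to 11.2 kcal/mol. The third level in the series supplies a reaction energy in electronic energy between the minima at the two ends of the path at ωB97M-V/def2-TZVP//B3LYP-D3(BJ)/def2-SVP in the gas phase that comes to 10.6 kcal/mol.

What remains is the size of each shift of the barrier against the geometry's own level. For the second level of the series, in electronic energy in the gas phase, the change from B3LYP-D3(BJ)/def2-SVP to B3LYP/def2-SVP//B3LYP-D3(BJ)/def2-SVP moves the barrier, counted from the minimum at the reactant end of the path, by 0.9 kcal/mol, which counts as about the same. For the third, in electronic energy in the gas phase, the change from B3LYP-D3(BJ)/def2-SVP to ωB97M-V/def2-TZVP//B3LYP-D3(BJ)/def2-SVP moves the barrier, counted from the minimum at the reactant end of the path, by 0.4 kcal/mol, which counts as about the same.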